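Take the structures as drawn: the diene `[CH2:8]=[CH:1][CH:2]=[CH2:3]` and the aldehyde `N#Cc1cccc([CH:9]=[O:4])c1`. Which groups sit on the reacting atoms? The aldehyde carbon C9 carries a hydrogen, the oxygen O4 and an aryl ring with a cyano group in the meta position. C8 and C3, the two ends of the diene, carry hydrogen and nothing else. The reaction as drawn is `[CH2:8]=[CH:1][CH:2]=[CH2:3].N#Cc1cccc([CH:9]=[O:4])c1>>N#Cc1cccc([C@@H:9]2[CH2:8][CH:1]=[CH:2][CH2:3][O:4]2)c1`. Two bonds form, C8-C9 and C3-O4, and a ring of six atoms closes, while C9-O4, C8-C1 and C2-C3 drop to single bonds and C1-C2 rises to a double bond.

Now the one change. The other member starts from `CO/[CH:8]=[CH:1]/[CH:2]=[CH2:3]`. Its methoxy group sits on C8, an atom that takes on a new bond to C9.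

What would you expect from these structures alone? The forecaster reasoned that C8 would attack the carbonyl carbon C9, but mistakenly called C8 the nucleophilic end of the diene, which in the methoxy member is C3. It reasoned that a methoxy group should raise the diene's occupied orbital in general. The forecaster argued that a methoxy group on C8 could not spread the positive character that would develop over C1, C2 and C3. The group's help would then be largely wasted, and the forecaster judged that the general orbital effect would give too little compensation. The forecaster expected the hydrogen member to have the lower barrier and guessed a size for the gap.

Here the level is ωB97M-V/def2-TZVP//B3LYP-D3(BJ)/def2-SVP in the gas phase, energies are told in electronic energy and a barrier is measured from the separated molecules, save where something else is named. Each member's transition state is the exo one; the endo paths are not compared here. The blind forecast that the hydrogen member would have the lower barrier holds: the barrier in electronic energy above the separated molecules at ωB97M-V/def2-TZVP//B3LYP-D3(BJ)/def2-SVP in the gas phase for the methoxy member, 28.9 kcal/mol, is higher than that for the hydrogen member, 25.9 kcal/mol. As to the size of the difference, the blind forecast of 2.0 kcal/mol for the gap by which the hydrogen member would lie below the other, both barriers taken in electronic energy above the separated molecules at ωB97M-V/def2-TZVP//B3LYP-D3(BJ)/def2-SVP in the gas phase, came out 1.0 kcal/mol too small, which counts as a hit. Put as one figure from member to member, the barrier in electronic energy above the separated molecules at ωB97M-V/def2-TZVP//B3LYP-D3(BJ)/def2-SVP in the gas phase of the methoxy member lies 3.0 kcal/mol above that of the hydrogen member.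

Now turn to the transition state of each member. The bond orders are of Wiberg's kind, in the IAO basis, at B3LYP-D3(BJ)/def2-SVP. Begin with C8-C9, the bond at the carbon that carries the change, and with the mean of the two forming bonds. The two members are about the same in the mean share of their change in bond order that the two forming bonds have made and the share of its change in bond order that C8-C9 has made, all at the transition state. Then take C3-O4, which closes at the other end of the diene. The share of its change in bond order that C3-O4 has made at the transition state of the methoxy member, 52%, is larger than that at the transition state of the hydrogen member, 42%.

How do the two forming bonds stand against each other? C8-C9 and C3-O4 are about equally far along at the transition state of the hydrogen member. And how evenly do they change in the two members? The synchronicity at the transition state of the methoxy member, 0.87, is smaller than that at the transition state of the hydrogen member, 0.97. Where on the path do the saddle points stand? The transition state is central in both members. Where does the step end? The reaction energy in electronic energy between the separate, relaxed molecules of the two sides at ωB97M-V/def2-TZVP//B3LYP-D3(BJ)/def2-SVP in the gas phase for the methoxy member, -20.9 kcal/mol, is higher than that for the hydrogen member, -25.6 kcal/mol.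

Does the share of change made by C3-O4 go along with the barrier here?

In this pair the lower barrier in electronic energy above the separated molecules at ωB97M-V/def2-TZVP//B3LYP-D3(BJ)/def2-SVP in the gas phase goes with the smaller share of its change in bond order that C3-O4 has made at the transition state.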